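The structure under discussion is `c1(NC(c2ncc(cc2)CNCCO)=O)cc[cH:3][c:8]([c:5]1[C:9]#N)-[c:7]1[cH:10]ccc2n(c[n:2][c:6]12)C`. Starting from the hydroxyl group at the end of the chain, an ethylene link leads to a secondary amine, and a methylene joins that amine to a pyridine ring. The pyridine carbon beside the ring nitrogen carries an amide carbonyl, and the amide nitrogen sits on a benzene ring. That ring reaches C8, which is bonded to C7 of a benzimidazole with a methyl group on the imidazole nitrogen remote from N2. The bond C7-C8 is the moving part, and the chain, the pyridine and the amide lie away from it. No bond forms or breaks: this is the passage of two joined aromatic rings through one plane. Of the four atoms beside the axis, C5 bears a cyano group, C3 bears a hydrogen, C6 belongs to a fused ring and C10 bears a hydrogen. A neural network potential named OrbMol v2 gave coordinates and energies. Going through the plane brings C6 past C3 and C10 past C5.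

The forecaster read the flat form as unevenly crowded. On the edge where C6 faces C3, the pyridine-like nitrogen N2 carried no hydrogen and splayed outward with its ring, and its lone pair could accept a weak contact from H3, leaving that edge relaxed and perhaps faintly attractive. On the other edge, the forecaster judged the slim, linear cyano group kinder than a methyl would have been, though C9 still sat near H10 and the amide nitrogen beyond C5 buttressed the cyano group toward the moving bond. The molecule therefore looked to the forecaster like a biaryl with a single real ortho substituent, passing through the better of its two planar arrangements, with N2 held away from the electron-rich cyano group. Conjugation across C7-C8 seemed likely to win back part of the strain as the rings came level, and the angles could splay to ease the H10 contact, which pointed to a modest barrier. At the start, the forecaster pictured the cyano group and the ring-fusion side holding the rings clearly twisted, a little beyond an unsubstituted biaryl.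

The potential was fitted to ωB97M-V/def2-TZVPD. The geometry opens the account. At the transition state the angle between the two ring planes comes to 0°; it is about 50° in the form it leaves and about 50° in the form it reaches. At the saddle point the torsion angle C6-C7-C8-C5 comes to 180°. C7-C8 is 1.48 Å in the form it leaves, 1.50 Å at the transition state and 1.48 Å in the form it reaches, and the angle C10-C7-C8 passes from 122° through 123° at the transition state to 122°. On the edge where C6 faces C3, the closest contact at the saddle point is N2···H3 at 2.04 Å. On the edge where C10 faces C5, the closest contact at the saddle point is H10···C9 at 2.11 Å. The energies follow. Values are gas-phase electronic energy, measured from the starting minimum. The end lies at 0.0 kcal/mol against the start, which counts as level, and the passage between them carries a barrier of 6.0 kcal/mol. The barrier belongs to one starting conformer. The guess of 3.5 kcal/mol for the barrier came out 2.5 kcal/mol too low, and the guess of 50° for the twist at the start met the computed value. The passage with C6 facing C5 was not computed.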